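Start with the groups on the reacting atoms in `C=CC[N+:3](=[CH2:5])[O-:2].C/[CH:4]=[CH:1]/C(F)(F)F>>C=CC[N:3]1[CH2:5][C@H:4](C)[C@@H:1](C(F)(F)F)[O:2]1`. As drawn, from left to right, this step is a 1,3-dipolar cycloaddition of a nitrone to an alkene. What do you see on the nitrone `C=CC[N+:3](=[CH2:5])[O-:2]`? N3 carries the allyl group, a formal positive charge and a double bond to C5, a methylene end; O2 sits on N3 with a formal negative charge. And on the alkene `C/[CH:4]=[CH:1]/C(F)(F)F`? C4 bears a methyl group and one hydrogen, C1 bears the trifluoromethyl group and one hydrogen, and these two groups are drawn trans across the C4-C1 double bond. Which bonds change? Two bonds form: C5-C4 joins the methylene end to the carbon with the methyl group, and O2-C1 joins the oxygen to the carbon with the trifluoromethyl group. C5-N3 drops to a single bond, and C4-C1 drops to a single bond. What do you get? The product `C=CC[N:3]1[CH2:5][C@H:4](C)[C@@H:1](C(F)(F)F)[O:2]1` is a neutral five-membered ring of N3, C5, C4, C1 and O2, with stereocentres drawn at C4 and C1. The geometries are those optimised in the gas phase, and a solvent model enters by single-point energies on them; each barrier stands above the separated molecules; one level serves throughout, B3LYP-D3(BJ)/def2-SVP, and the energies are electronic. For this step a barrier of 6.2 kcal/mol in the gas phase stands beside one of 8.4 kcal/mol in a conductor-like polarizable continuum model of acetonitrile: the change of medium shifts the barrier by +2.2 kcal/mol. Across the 489 steps counted in this class, the shift of the barrier has +3.0 kcal/mol as its median and +1.6 kcal/mol to +4.4 kcal/mol as the span of eight in ten; this step belongs to those counted and lies within that span. Where a further step of this class comes in, the estimate of the barrier in the conductor-like model of acetonitrile is the value in the gas phase plus 3.0 kcal/mol, plus or minus 1.4 kcal/mol (so far does the span reach from its median); the margin tells how well the one medium's barrier can stand in for the other's, nothing on the continuum model's accuracy. This step's barrier by the rule is 6.2 kcal/mol plus 3.0 kcal/mol, which is 9.2 kcal/mol; in the conductor-like model of acetonitrile the calculation finds 8.4 kcal/mol, a distance of 0.8 kcal/mol, inside the margin; with nothing added the gap would be 2.2 kcal/mol.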